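`C[C:3]#[N+:8][CH2-:6].CCO[C:2]#[CH:4]`

C3-C4 and C6-C2 are the bonds that have to be made in `C[C:3]#[N+:8][CH2-:6].CCO[C:2]#[CH:4]>>CCO[C:2]1=[CH:4][C:3](C)=[N:8][CH2:6]1`, and the drawing shows no bond that has to be broken. The step drawn here, read from left to right, is a 1,3-dipolar cycloaddition of a nitrile ylide to an alkyne. The nitrile ylide `C[C:3]#[N+:8][CH2-:6]` carries a methyl group on C3; C3 is joined by a triple bond to N8, which bears the positive formal charge, and N8 is joined to the methylene end C6, which bears the negative one. The alkyne `CCO[C:2]#[CH:4]` has an ethoxy group on C2 and a hydrogen on C4, and C4-C2 is its triple bond. The product `CCO[C:2]1=[CH:4][C:3](C)=[N:8][CH2:6]1` is drawn with a five-membered ring and with no formal charges. C2 and C4 come from the alkyne, and C3, N8 and C6 from the nitrile ylide. In that ring C3 is bonded to C4 and C6 to C2, so the carbon with the ethoxy group is joined to the methylene carbon, and the carbon with the hydrogen to the carbon with the methyl group. C4-C2 and C3-N8 are double bonds there, and N8 stands between C3 and C6. No bond of the ethoxy group and none of the methyl group changes in the drawing.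

What the drawing leaves open is the energy of the path and the place of its transition state. For everything below, the level is B3LYP-D3(BJ)/def2-SVP in the gas phase, the energies are given in electronic energy and a barrier is counted from the complex of the two partners, unless something else is named. For the bonds, by bond order is meant the Wiberg bond order in the IAO basis. The path has a single stage.

How high is the barrier on this path? The climb comes out as a barrier of 10.1 kcal/mol above the complex of the two partners, in electronic energy at B3LYP-D3(BJ)/def2-SVP in the gas phase. Beside it stands a barrier of 11.4 kcal/mol above the complex of the two partners, in electronic energy at ωB97M-V/def2-TZVP//B3LYP-D3(BJ)/def2-SVP in the gas phase. Where on the path does the transition state lie? 23% of the stretch of the path in which the bonds change lies before the transition state. Is that transition state early or late? Early or late is judged here by the bond orders: on average the two forming bonds have come 17% of their way at the transition state (early under 40%, late over 60%), which makes it early; the place on the way, in per cent of the stretch, is a second measure.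

From here the atoms to watch are C3 and C4 on one side and C6 and C2 on the other. What lengths and bond orders do they show, and at what energy? Once 50% of the stretch of the path in which the bonds change lies behind, the electronic energy at B3LYP-D3(BJ)/def2-SVP in the gas phase has come to 5.2 kcal/mol below the complex of the two partners; C3-C4 measures 2.35 Å (bond order 0.54), C6-C2 measures 1.97 Å (0.65). Then, for the same four atoms, once 98% of that stretch lies behind, the energy has come to -71.2 kcal/mol; C3-C4 measures 1.70 Å (bond order 0.99), C6-C2 measures 1.51 Å (0.98). The point at 98% of that stretch is not the path's end: its energy stands 28.3 kcal/mol above the minimum at the product end of the path. The calculation gives a reaction energy of -99.5 kcal/mol between the minima at the two ends of the path, in electronic energy at B3LYP-D3(BJ)/def2-SVP in the gas phase.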